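What does this alkyne do with this borane, and how high is the barrier of that step?

Begin with the drawing, and with what sits on the reacting atoms: `C[C:5]#[C:4]C.C1CC1O[BH:3]OC1CC1>>C/[C:5](=[CH:4]\C)[B:3](OC1CC1)OC1CC1`. The step drawn here, read from left to right, is a hydroboration of an alkyne by a free monomeric borane, boron and hydrogen adding to one side over four centres.

The alkyne, `C[C:5]#[C:4]C`, has two carbons that react, C4 and C5, joined by the triple bond, and each of them carries one methyl group. The borane, `[BH:3](OC1CC1)OC1CC1`, has a boron atom, B3, with three neighbours: the hydrogen H3 and two oxygen atoms. Each of those oxygens carries a cyclopropyl group, a three-membered carbon ring bonded to oxygen through one of its ring carbons. B3 has no fourth neighbour as drawn. Now the bonds: B3-H3 breaks, C4-H3 forms, and in the same step C5-B3 forms. What is new in the product, `C/[CH:4]=[C:5](\C)[B:3](OC1CC1)OC1CC1`, is a double bond between C4 and C5 in place of the triple bond: C5 now bears its methyl group and B3, C4 bears its methyl group and the former H3, and B3 has C5 and the two oxygens as neighbours.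

In this class two molecules meet at the saddle point; its barriers here are measured from the separated molecules, at B3LYP-D3(BJ)/def2-SVP, on that level's own geometries and harmonic frequencies, each gas ideal at 1 atm, 298.15 K. From electronic to Gibbs free energy a barrier adds three changes: zero-point energy, thermal enthalpy, and entropy times minus the temperature. +13.7 kcal/mol: that is the correction of this step, whose barrier is 26.9 kcal/mol in electronic energy and 40.6 kcal/mol in free energy. By itself the entropy term is +14.0 kcal/mol: two molecules that moved freely are one unit at the saddle point, and that motion is now vibration. Counted over 76 of the class's steps, the correction has a median of +13.5 kcal/mol; the middle four fifths reach from +10.9 kcal/mol to +14.5 kcal/mol; the step told here lies inside that range. With only the electronic barrier of a further step in hand: add 13.5 kcal/mol, keep 2.6 kcal/mol as margin; at least four of five counted steps lay inside. Here: 26.9 kcal/mol plus 13.5 kcal/mol makes 40.4 kcal/mol, against 40.6 kcal/mol computed: 0.2 kcal/mol apart, inside the margin.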